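Every bond stays in place on both sides of this step, and in each of our two molecules the start and the end share one drawing. On the board we put compound P, `[O-][N+:9](=[O:2])[c:8]1[c:4](-[n:10]2[c:3]3c(n[cH:11]2)CCC[CH2:1]3)[cH:7]c2nc(O)c(O)nc2[cH:12]1`, and compound Q, `O=C(/N=[c:23]1\sc[c:21](-[c:20]2ccccc2)[n:15]1-[c:17]1[cH:13]ccc[c:14]1[N+:22](=O)[O-:19])c1cc(=O)[nH]c(=O)[nH:16]1`. Each shows a biaryl-type turn through the plane. In both, the axis leaves a nitrogen inside an aromatic ring and lands on a carbon of a benzene ring, and that benzene ring carries a nitro group beside the axis. The differences sit in the nitrogen's ring and in what hangs from it. In compound P that ring is an imidazole fused to a saturated carbocycle, and the benzene ring is itself fused to a pyrazine ring with hydroxyl groups. In compound Q it is a thiazole-type ring with a phenyl group and an exocyclic imine nitrogen, and an acyl chain runs from that nitrogen to a pyrimidinedione ring. The coordinates and energies were computed with OrbMol v2 (a neural network potential). We take compound P first and walk around its axis atom by atom. Of the four atoms beside the axis of compound P, C3 belongs to a fused ring, C11 bears a hydrogen, C8 bears a nitro group and C7 bears a hydrogen. In the flat form of compound P C3 lines up with C7, and C11 with C8. Those pairings set the passage, and we now put energies on it. Gas-phase electronic energy is meant, measured from the first minimum. We read a climb of 9.4 kcal/mol to the saddle point for compound P. One starting conformer of each molecule was followed. Next we follow the ring planes through the step. The angle between the two ring planes of compound P is about 70° in the starting form, 1° at the top of the barrier and about 75° in the final form. The torsion angle C3-N10-C4-C8 of compound P is -178° at the top of the barrier. Now we look along each edge of the passage. At the top of the barrier, where C3 of compound P meets C7, H1···H7 is down to 1.91 Å. On the edge where C11 of compound P faces C8, the closest contact at the top of the barrier is H11···N9 at 2.19 Å. We also check the frame around the axis. N10-C4 of compound P reads 1.42 Å at the top of the barrier, against 1.41 Å in the starting form and 1.41 Å in the final form. The angle N10-C4-C7 of compound P is 120° in the starting form, 121° at the top of the barrier and 120° in the final form. A turn about N9-C8 of compound P comes with the motion. End minus start of compound P is 0.2 kcal/mol, too little to call one the lower. The potential was trained to match ωB97M-V with def2-TZVPD. Now we turn to compound Q and walk around its axis the same way. Around N15-C17 of compound Q, C14 bears a nitro group, C13 bears a hydrogen, C21 bears an aryl ring and C23 bears a nitrogen substituent. In the flat form of compound Q C21 lines up with C13, and C23 with C14. The phenyl group at C21 and the nitro group at C14 both face the other ring in this passage. We write a saddle point 27.7 kcal/mol above the start for compound Q on the board. In the starting form the twist of one ring against the other of compound Q is about 60°, at the top of the barrier 11°, in the final form about 60°. Where C21 of compound Q passes C13, C20···H13 closes to 2.22 Å at the top of the barrier. H16 sits on a ring nitrogen of the pyrimidinedione at the far end of the acyl chain, O19 sits on N22 of the nitro group, and we track that pair across the step. The distance H16···O19 of compound Q reads 2.2 Å at the top of the barrier, against 3.9 Å in the starting form and 2.7 Å in the final form. The group joined through C21-C20 of compound Q turns as well. A turn about C14-N22 of compound Q comes with the motion. The end minus the start of compound Q comes to 0.0 kcal/mol, and the two count as level. Each molecule has one computed transition state here, and more may exist. We set the two climbs side by side. The barrier of compound Q is 18.3 kcal/mol higher than that of compound P. Beyond the axis, the drawings part ways in the fused rings of compound P and in the acyl chain of compound Q. These are different molecules, so a gap in barrier need not come from the axis alone.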